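On the left of `CO[C:9]1=[C:3](Cl)[CH2:4][N:7]=[N:5][CH2:2]1>>CO[C:9]([C:3](Cl)=[CH2:4])=[CH2:2].[N:7]#[N:5]` the ring carries a methoxy group on C9 and a chlorine on C3, and these two carbons share the ring's one carbon-carbon double bond. Next to them stand two methylene carbons: C2 is bonded to C9, and C4 is bonded to C3. Each methylene carbon has a nitrogen as its other ring neighbour, C2 has N5 and C4 has N7, and those two nitrogens share a double bond. Going round, the ring runs C9, C3, C4, N7, N5, C2 and back to C9, so it has six atoms. The methoxy group and the chlorine therefore sit on the pair of carbons across the ring from the nitrogens, and neither group is bonded to a methylene carbon or a nitrogen.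

Now the right side of the arrow, where the ring is gone. To get there, two bonds must break, C4-N7 and C2-N5, and no new bond forms between atoms that were apart. The two nitrogens leave as the nitrogen molecule `[N:7]#[N:5]`, so N5-N7 ends up a triple bond. The four ring carbons stay joined in a chain: C4-C3 rises to a double bond, C9-C2 rises to a double bond, and C3-C9 drops to a single bond. That makes the carbon product the diene `[CH2:4]=[C:3](Cl)[C:9](=[CH2:2])OC`, with its methylene ends at C2 and C4. The chlorine stays on C3 and the methoxy group stays on C9. How high is the climb to this loss of nitrogen?

No structure was relaxed in a solvent: each number there rests on single points at the gas-phase geometries and is set against the gas phase; energies are electronic, at B3LYP-D3(BJ)/def2-SVP, the barrier counted from the minimum at the reactant end of the path; 0.5 kcal/mol or less counts as about the same. For this ring opening the calculation gives a barrier of 9.6 kcal/mol in the gas phase. In acetonitrile the conductor-like model raises the barrier by 1.3 kcal/mol and SMD raises it by 2.1 kcal/mol. In toluene the conductor-like model raises the barrier by 0.8 kcal/mol and SMD raises it by 1.3 kcal/mol. Between the two solvents in the conductor-like model the barrier differs by 0.5 kcal/mol, which counts as about the same. Charges are IAO charges. The labelled atoms are the ring atoms as drawn, C9, C3, C4, N7, N5 and C2, and at them C4-N7 and C2-N5 break, C4-C3 and C9-C2 rise to double bonds, C3-C9 drops to a single bond and N5-N7 rises to a triple bond. At the transition state the labelled atoms bear about as much charge, signs aside, as at the reactant end of the path. In every 100 steps computed alike whose labelled atoms bear about as much charge, signs aside, at the transition state, acetonitrile in the conductor-like model lowers the barrier in 51, raises it in 16 and leaves it about the same in 33: this step belongs to the 16 with the higher barrier; in SMD acetonitrile raises this step's barrier.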